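`[CH:2]#[N+:3][CH2-:1].C[Si](C)(C)O[CH:6]=[CH2:9]`

What does swapping the group on C6 from trimethylsiloxy to cyanomethyl do to the barrier of this ring closure?

The drawings are the place to begin, so let us read them slowly. The trimethylsiloxy member is `[CH:2]#[N+:3][CH2-:1].C[Si](C)(C)O[CH:6]=[CH2:9]>>C[Si](C)(C)O[C@@H:6]1[CH:2]=[N:3][CH2:1][CH2:9]1`. The cyanomethyl member is `[CH:2]#[N+:3][CH2-:1].N#CC[CH:6]=[CH2:9]>>N#CC[C@H:6]1[CH:2]=[N:3][CH2:1][CH2:9]1`. Both start from the partner `[CH:2]#[N+:3][CH2-:1]`. In both, C2-C6 and C1-C9 form, C2-N3 drops to a double bond, C6-C9 drops to a single bond and a five-membered ring closes. The group that differs stands on C6, an atom that gains a bond. In the trimethylsiloxy member an oxygen is joined directly to C6. In the cyanomethyl member a saturated carbon stands between C6 and the cyano group. C9 is a bare methylene end in both.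

Here is what one would expect from the structures alone. The forecaster reasoned that the main interaction would run from a filled orbital of the carbanion end at C1 into the empty orbital of the alkene. It argued that anything lowering that empty orbital should speed the reaction. The forecaster judged that the cyano group would act only inductively and would lower the empty orbital slightly. It expected the lone pair on the oxygen at C6 to raise the empty orbital and weaken the interaction. It thought the silyl ether would also stand in the way where C2 must bond to C6. The forecaster concluded that the cyanomethyl member would have the lower barrier, and it guessed a figure for the gap.

Unless the sentence names something else, read every energy as electronic energy at ωB97M-V/def2-TZVP on geometries from B3LYP-D3(BJ)/def2-SVP in the gas phase and every barrier as measured from the separated molecules. On the order of the two members, the blind forecast that the cyanomethyl member would have the lower barrier holds: the barrier in electronic energy above the separated molecules at ωB97M-V/def2-TZVP//B3LYP-D3(BJ)/def2-SVP in the gas phase for the cyanomethyl member, 5.0 kcal/mol, is lower than that for the trimethylsiloxy member, 10.1 kcal/mol. The blind forecast of 4.0 kcal/mol for the gap by which the cyanomethyl member would lie below the other, both barriers taken in electronic energy above the separated molecules at ωB97M-V/def2-TZVP//B3LYP-D3(BJ)/def2-SVP in the gas phase, came out 1.1 kcal/mol too small, which counts as a hit. Put as one step from member to member, the barrier in electronic energy above the separated molecules at ωB97M-V/def2-TZVP//B3LYP-D3(BJ)/def2-SVP in the gas phase of the trimethylsiloxy member lies 5.1 kcal/mol above that of the cyanomethyl member.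

Now we can look at each transition state. The bond orders are of Wiberg's kind, in the IAO basis, at B3LYP-D3(BJ)/def2-SVP. The bonds to ask about are C2-C6, at the atom that carries the group, and then C1-C9, at the methylene end. At the transition state of the trimethylsiloxy member, C1-C9 and C2-C6 are about equally far along. At the transition state of the cyanomethyl member, C1-C9 and C2-C6 are about equally far along. Setting the two members side by side, the two members are about the same in the mean share of their change in bond order that the two forming bonds have made, the share of its change in bond order that C2-C6 has made, the share of its change in bond order that C1-C9 has made and the synchronicity, all at the transition state. Along the path, the transition state is early in both members.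

The step ends at the ring, and there the reaction energy in electronic energy between the separate, relaxed molecules of the two sides at ωB97M-V/def2-TZVP//B3LYP-D3(BJ)/def2-SVP in the gas phase for the cyanomethyl member, -76.2 kcal/mol, is lower than that for the trimethylsiloxy member, -73.1 kcal/mol. One last look at the barriers: the barrier in electronic energy above the separated molecules at B3LYP-D3(BJ)/def2-SVP in the gas phase for the trimethylsiloxy member, 7.2 kcal/mol, is higher than that for the cyanomethyl member, 2.4 kcal/mol.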